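Which bonds have to be made and broken, between which named atoms, in `FC(F)(F)c1cccc[n:9]1.Clc1ccc([C:2](=[O:7])[O:4][OH:5])cc1>>FC(F)(F)c1cccc[n+:9]1[O-:5].Clc1ccc([C:2]([OH:7])=[O:4])cc1`, and how does the computed barrier of this step stand within its class?

As drawn, from left to right, this step is an oxidation of a pyridine at nitrogen to its N-oxide by a peracid.

N9-O5 and H5-O7 have to form, while O5-H5 and O5-O4 have to break. The pyridine is a six-membered ring with N9 as its one nitrogen atom, neutral as drawn. N9 has two ring carbons as neighbours: one bears a hydrogen atom, the other the trifluoromethyl group. The peracid is a benzene ring with a chlorine atom para to the ring carbon that bears the peracid group. In that group, C2 holds O7 by a double bond and O4 by a single bond; O4 is joined to O5, and O5 to H5, the terminal hydrogen. O5 passes from O4 to N9, and H5 passes from O5 to O7. In the product from the pyridine, N9 has three neighbours, two ring carbons and O5, and it carries a formal positive charge, while O5 carries a formal negative charge. On the other side, O4-C2 rises to a double bond and C2-O7 drops to a single bond. The second product is a chlorobenzoic acid, with O4 as its carbonyl oxygen and O7 as its hydroxyl oxygen, which bears H5.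

No structure was relaxed in a solvent model: each such model acts on the gas-phase geometries as they are; every barrier is taken from the separated molecules; all barriers rest on electronic energies from B3LYP-D3(BJ)/def2-SVP. For this step a barrier of 14.6 kcal/mol in the gas phase stands beside one of 11.2 kcal/mol in a conductor-like polarizable continuum model of toluene, and the shift is -3.4 kcal/mol. Among the steps counted for the class, 57 in all, the same change of medium shifts the barrier by -2.4 kcal/mol in the median, and by -2.8 kcal/mol to -1.7 kcal/mol in eight of ten; this step belongs to those counted and lies below that span. When a further step of the class is taken up, the barrier in the conductor-like model of toluene is estimated as the one in the gas phase less 2.4 kcal/mol; the margin that goes with the estimate is 0.7 kcal/mol (so far does the span reach from its median); the margin tells how well the one medium's barrier can stand in for the other's, nothing on the continuum model's accuracy. For the step at hand, 14.6 kcal/mol less 2.4 kcal/mol gives 12.2 kcal/mol; computed in the conductor-like model of toluene, the barrier is 11.2 kcal/mol, so that 1.0 kcal/mol lies between the two, outside the margin; without the 2.4 kcal/mol of the rule the gap is 3.4 kcal/mol.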